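`C[S@@:2](=O)[O:7][CH2:1][C:5]#[C:3]c1cccc(Cl)c1>>C[S@@:2](=O)(=[O:7])[C:3](c1cccc(Cl)c1)=[C:5]=[CH2:1]`

`COc1ccc([C:3]#[C:5][CH2:1][O:7][S@:2](C)=O)cc1>>COc1ccc([C:3](=[C:5]=[CH2:1])[S@@:2](C)(=O)=[O:7])cc1`

As drawn, from left to right, either reaction is a [2,3] rearrangement of a propargyl sulfinate to an allenyl sulfone.

One change separates the two drawings: the aryl group on C3. The 3-chlorophenyl member has a phenyl ring with chlorine meta to the ring carbon bonded to C3. The 4-methoxyphenyl member has a phenyl ring with a methoxy group para to that ring carbon. Position to remember: C3 gains a bond, and the changed aryl group sits directly on it, with the chlorine or methoxy group out on the ring.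

Now the shared skeleton. Each reactant is a sulfinate ester: S2 carries a methyl group, a doubly bonded oxygen and O7. O7 links S2 to the methylene carbon C1, C1 is bonded to C5, and C5 is triple-bonded to C3. That makes a five-atom chain running from S2 through O7, C1 and C5 to C3.

Same bond changes in both members: C3-S2 forms, joining the two ends of the chain, and C1-O7 breaks. O7 stays on S2, and O7-S2 rises to a double bond. C5-C1 also rises to a double bond, while C3-C5 goes from triple to double.

Each product is an allene with a terminal methylene at C1, a central carbon C5, and C3 at the far end. C3 carries the aryl group and the sulfone sulfur S2, which has its methyl group and two doubly bonded oxygens.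

The barriers are told in electronic energy, all of them at B3LYP-D3(BJ)/def2-SVP; the zero of both barriers is the reactant at its lowest located minimum; two barriers that lie 1.0 kcal/mol or less apart count as too close to call; the energies in both media rest on the geometries optimised in the gas phase.

In the gas phase, the 3-chlorophenyl member has a barrier of 33.4 kcal/mol and the 4-methoxyphenyl member one of 34.4 kcal/mol: the two lie 1.0 kcal/mol apart, too close to call.

In a conductor-like polarizable continuum model of toluene the barrier is 32.0 kcal/mol for the 3-chlorophenyl member and 33.6 kcal/mol for the 4-methoxyphenyl member; the gap is 1.6 kcal/mol, and the lower barrier is the 3-chlorophenyl member's.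

The 3-chlorophenyl member's barrier moves by -1.4 kcal/mol from the gas phase to the conductor-like model of toluene, the 4-methoxyphenyl member's by -0.8 kcal/mol; the gap, the 4-methoxyphenyl member's barrier less the 3-chlorophenyl member's, goes from +1.0 kcal/mol to +1.6 kcal/mol: a move of 0.6 kcal/mol.

Taking the counted pairs of the class together, 39 pairs of 33 reactions, by size, the median move is 1.3 kcal/mol for a barrier and 0.3 kcal/mol for a gap, and eight gaps of ten move by 0.5 kcal/mol or less; among the 13 pairs with a called gap in the gas phase the order is the same in the conductor-like model of toluene for 11, the other way round for none and too close to call for 2; this pair is among those counted.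

Should a further pair of this class come up, carry the gap over from the gas phase to the conductor-like model of toluene unchanged and allow 0.5 kcal/mol, which covers eight cases of ten; a barrier by itself moves by 1.3 kcal/mol in the median, at least twice as far as a gap (0.3 kcal/mol); how true the continuum model is lies outside these numbers.

The gap of this pair moves by 0.6 kcal/mol, which lies beyond the 0.5 kcal/mol of eight in ten; the order of the two is too close to call in the gas phase and called in the conductor-like model of toluene, with the 3-chlorophenyl member the lower.

How often such an estimate holds was counted on some computed cases of the class; for further cases it may hold less often.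

A basis as small as def2-SVP describes oxidised sulfur poorly. With the geometries unchanged, a better level, ωB97M-V/def2-TZVP, gives gas-phase barriers of 27.9 kcal/mol for the 3-chlorophenyl member and 34.9 kcal/mol for the 4-methoxyphenyl member. By those values the 3-chlorophenyl member has the lower barrier.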